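Let us put up what the forecaster could see: the two drawn structures, the list of bonds that change, and the level and medium that the answer was wanted at. It saw no geometry of the saddle point and no energy. The reactant is `C=[CH:8][C@:5]1(O)[C:4](=O)[C@:7]1(N)O`, the product `C=[CH:8][C:4](=O)/[C:5](O)=[C:7](/N)O`.

We read the drawing ourselves. In the reactant C4, C5 and C7 make a three-membered ring. C4 is the carbonyl carbon, C5 bears a hydroxyl group and the vinyl carbon C8, and C7 bears an amino group and a hydroxyl group. In the product the ring is open and the vinyl group stands on the carbonyl carbon. Between the two pictures C5-C8 breaks, C7-C4 breaks, C4-C8 forms, and C5-C7 rises to a double bond. The reacting atoms at the saddle point make a ring of four.

Now the forecast. The forecaster reasoned that the amino and hydroxyl groups on C7 would stabilise positive character building there as the ring bond stretches. It reasoned that the hydroxyl group on C5 would do the same for the carbon that gives up the vinyl group. The opening of the ring should therefore be cheap, in the forecaster's view. Against that, the forecaster thought the shift of a vinyl group between two carbons would cost something, since it would need a bent, three-centre arrangement. Weighing the two, it expected a barrier of ordinary height. It pictured C8 as a bridging carbon, with the old bond to C5 expected to be stretched and the new bond to C4 expected to be the longer of the two. On the position, the forecaster argued that the energy released should pull the transition state toward the reactant, while the amount of bond reorganisation should pull it the other way. It guessed a central transition state.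

Then the calculation, geometry before energy. At the saddle point it gives lengths of 2.09 Å for C5-C8 and 1.63 Å for C7-C4 and 1.60 Å for C4-C8 at the transition state. For what comes next we need a convention: by bond order is meant the Wiberg bond order in the IAO basis, by charge the IAO charge, at B3LYP-D3(BJ)/def2-SVP on the data set's geometries. On the migrating carbon's two bonds the calculation gives a C5-C8 bond order of 0.28 at the transition state and a C4-C8 bond order of 0.75. On the ring bond it gives a C7-C4 bond order of 0.69, and C7-C4 stands at 26% of its change in bond order. Set against the two bonds of C8: at the transition state, C5-C8 is further along than C7-C4, and C4-C8 is further along than C7-C4 at the transition state. Averaged over these bonds, the three forming and breaking bonds have made 58% of their change in bond order on average at the transition state.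

How high does this saddle point stand? A word on the energies: what follows is electronic energy at B3LYP-D3/TZVP in the gas phase wherever nothing else is named, with each barrier counted from the reactant as the data set optimised it on its own. The saddle point and the energies, at B3LYP-D3/TZVP, come from the RGD1 data set, which assigned the saddle point to this reaction with a trained classifier and reports no path followed from it at a DFT level; ours, on the data set's geometries, are the bond orders and charges, at B3LYP-D3(BJ)/def2-SVP. The data set lists this step in the opposite direction: the side told here as the reactant is the one that it lists as the product, and the barrier told here is counted from the data set's own energies of the saddle point and of that side. The calculation gives a barrier of 58.0 kcal/mol in electronic energy at B3LYP-D3/TZVP in the gas phase (above the reactant as the data set optimised it on its own). For the two sides it gives a -56.8 kcal/mol reaction energy in electronic energy at B3LYP-D3/TZVP in the gas phase (between the molecules of the two sides, each as the data set optimised it on its own). The way back then faces a reverse barrier of 114.9 kcal/mol in electronic energy at B3LYP-D3/TZVP in the gas phase (above the product as the data set optimised it on its own).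

We go through the items one at a time. On the height: the blind forecast of 25.0 kcal/mol for the barrier in electronic energy at B3LYP-D3/TZVP in the gas phase (above the reactant as the data set optimised it on its own) was 33.0 kcal/mol too low. On the old bond of the vinyl carbon: the blind forecast of 1.90 Å for C5-C8 at the transition state was 0.19 Å too short. On its new bond: the forecast of 2.10 Å for C4-C8 was 0.50 Å too long. On where the saddle point stands between the two sides: the blind forecast that the transition state would be central holds: the transition state is central.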